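Methyl and propyl groups sit on the reacting carbons of `C[C:3]#[N+:8][CH2-:6].CCC[C:1](C)=[CH2:7]>>CCC[C@@:1]1(C)[C:3](C)=[N:8][CH2:6][CH2:7]1`: C3 of the ylide bears one methyl group, and C1 of the alkene bears a methyl group and a propyl group. The other two reacting carbons are unsubstituted methylene carbons: C6, which carries the formal negative charge beside the formally positive N8, and the terminal alkene carbon C7. As drawn, from left to right, this step is a 1,3-dipolar cycloaddition of a nitrile ylide to an alkene. The ylide supplies the three-atom chain C3, N8 and C6, and the alkene supplies C1 and C7. Two bonds form: C3-C1 joins the methyl-bearing end of the ylide to the disubstituted alkene carbon, and C6-C7 joins the two methylene carbons. C1-C7 drops to a single bond, and the carbon-nitrogen triple bond of the ylide becomes a carbon-nitrogen double bond. New in the neutral product `CCC[C@@:1]1(C)[C:3](C)=[N:8][CH2:6][CH2:7]1` is a five-membered ring containing that double bond. C1 is now a quaternary stereocentre, and C3 is an imine carbon. Counted from the separated molecules: electronic energies, gas phase, geometries from B3LYP-D3(BJ)/def2-SVP throughout. At M06-2X/def2-TZVP this step's barrier is 9.3 kcal/mol, at ωB97M-V/def2-TZVP 8.8 kcal/mol: a move by -0.5 kcal/mol. The moves of 250 steps computed alike in its class have the median -0.2 kcal/mol; between -0.5 kcal/mol and +0.1 kcal/mol fall eight of ten moves: this step lies at the lower edge of that span. At -0.2 kcal/mol the class's median move adds little, so the allowance matters most; take what M06-2X/def2-TZVP gives for the barrier of a next step computed alike, add the class's median, and the result estimates the ωB97M-V/def2-TZVP barrier within an allowance of 0.3 kcal/mol: eight of ten or more of the steps counted came within the allowance. This step's own barriers, 9.3 kcal/mol at M06-2X/def2-TZVP and 8.8 kcal/mol at ωB97M-V/def2-TZVP, differ by 0.5 kcal/mol; the sum comes to 9.1 kcal/mol with the median, 0.3 kcal/mol away: within the allowance. The 250 steps counted include this step.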